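The forecaster judged that neither the four-carbon unit nor the alkene was activated. I need the drawing before I go on. Here is the step: `CC/[C:9](=[CH:6]\COC[CH:4]=[CH2:3])[CH:8]=[CH2:7]>>CC[C:9]1=[CH:8][CH2:7][CH2:3][C@@H:4]2COC[C@@H:6]21`. As drawn, from left to right, this step is an intramolecular Diels-Alder reaction.

I read it atom by atom. C9 carries the ethyl group. C9 is double-bonded to C6 and singly bonded to C8. C8 is double-bonded to C7. So I have a four-carbon unit running C6, C9, C8, C7. From C6 a chain leaves through a methylene carbon, then an oxygen, then a second methylene carbon, and it ends at C4. C4 is double-bonded to C3. C7 and C3 are both terminal carbons. C4 and C6 each carry one hydrogen.

Now the changes. C6-C4 forms. C7-C3 forms. C9-C8 rises to a double bond. C6-C9 drops to a single bond. C8-C7 drops to a single bond. C4-C3 drops to a single bond. The product has a six-membered carbon ring fused to a five-membered ring that holds the oxygen. I commit to that reading and move on.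

I turn to the height of the climb. The forecaster expected the barrier of an unactivated reaction. It reasoned that the ethyl group on C9 would donate weakly and help a little. It thought the tether would lower the barrier somewhat by bringing the two ends together. It thought closing the short chain into a five-membered ring would raise the barrier slightly. It concluded on one value for the barrier.

Next, the geometry of the saddle point. The forecaster argued that the two forming bonds would be unequal. It reasoned that the short tether would keep C6-C4 the longer of the two. It thought the substitution at C6 and C4 would do the same. It expected C7-C3 between two terminal methylene carbons to close more tightly. It guessed a length for each. It expected both bonds to stand roughly midway in formation at the transition state. It judged that transition state central.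

I go to the calculation now. The setting, unless another is named: electronic energy, ωB97M-V/def2-TZVP//B3LYP-D3(BJ)/def2-SVP, the gas phase, with a barrier measured from the reactant at its lowest located minimum. I take the whole step before the climb. The overall change comes to a -42.0 kcal/mol reaction energy at ωB97M-V/def2-TZVP//B3LYP-D3(BJ)/def2-SVP in the gas phase, in electronic energy, between the reactant and the product, each at its lowest located minimum. Then the climb itself. With the saddle point and the minima on both sides kept as optimised at B3LYP-D3(BJ)/def2-SVP, the barrier in electronic energy above the reactant at its lowest located minimum in the gas phase comes to 21.3 kcal/mol at B3LYP-D3(BJ)/def2-SVP, 21.1 kcal/mol at B3LYP-D3(BJ)/6-31G(d), 25.8 kcal/mol at M06-2X/def2-TZVP, 20.8 kcal/mol at PBE0-D3(BJ)/def2-TZVP and 26.0 kcal/mol at ωB97M-V/def2-TZVP. The blind forecast of 26.0 kcal/mol for the barrier in electronic energy above the reactant at its lowest located minimum at ωB97M-V/def2-TZVP//B3LYP-D3(BJ)/def2-SVP in the gas phase turned out exactly right, which counts as a hit.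

I move to the saddle point. Its ring fusion is cis. The structure has a C6-C4 distance of 2.26 Å at the transition state. The forecast of 2.30 Å for C6-C4 turned out 0.04 Å too long, which counts as a hit. The other new carbon-carbon bond stands at a C7-C3 distance of 2.29 Å. The forecast of 2.20 Å for C7-C3 turned out 0.09 Å too short, which counts as a hit.

For scale I want the finished bonds. The product has a C6-C4 distance of 1.56 Å at the product end of the path and a C7-C3 distance of 1.54 Å.

Distances are one measure, and I want a second. Charges are IAO charges and bond orders are Wiberg bond orders in the IAO basis, at B3LYP-D3(BJ)/def2-SVP. How far have the new bonds come? The saddle point carries a bond order of 0.30 for C6-C4 at the transition state and a bond order of 0.35 for C7-C3. Along the four-carbon unit I find a bond order of 1.34 for C9-C8, a bond order of 1.47 for C6-C9 and a bond order of 1.54 for C8-C7. At the other end I find a bond order of 1.55 for C4-C3.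

I follow the path as a whole. The path has a single stage. Along the path C7-C3 and C6-C4 change together. Now the progress of each new bond. C6-C4 has covered 32% of the way to its product bond order at the transition state. C7-C3 has covered 35% of the way to its product bond order. The two forming bonds have made 33% of their change in bond order on average. As to the look of the transition state, the blind forecast that the transition state would be central does not hold: this is an early transition state.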